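Notes to self on this fragmentation. The reactant is `CC(N)C1CC1N=C=N`, with labels `CC(N)[CH:7]1[CH2:4][CH:1]1[N:3]=[C:9]=N`. Read the drawing before anything else. There is a three-membered carbon ring made of C1, C4 and C7. C7 carries the side chain, a carbon bearing a methyl group and an amino group. C4 is the plain methylene corner. C1 carries N3, and N3 is the near end of a cumulated unit: N3 double-bonded to C9, and C9 double-bonded to a terminal nitrogen.

The products are `[CH2:4]=[CH:7]C(C)N` and `[H]/N=[c:9]1/[cH:1][n:3]1`. In the alkene, C7 and C4 stay joined and the side chain stays on C7. The other fragment is a new three-membered ring of C1, N3 and C9, with the terminal nitrogen still outside the ring on C9. So C1 has to leave the carbon ring altogether. C1-C7 breaks and C1-C4 breaks. C9-C1 forms, and that new bond closes the small ring around N3. C7-C4 rises to a double bond. The whole change, with labels: `CC(N)[CH:7]1[CH2:4][CH:1]1[N:3]=[C:9]=N>>CC(N)[CH:7]=[CH2:4].[H]/N=[c:9]1\[n:3][cH:1]1`.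

The saddle point and the minima on both sides were optimised at B3LYP-D3(BJ)/def2-SVP; every other level below is a single point on those structures. On conventions, what follows is electronic energy at B3LYP-D3(BJ)/def2-SVP in the gas phase wherever nothing else is named, with each barrier counted from the minimum at the reactant end of the path.

Questions to keep open. How high is the climb out of the reactant minimum when two ring bonds are given up in the same step? How high does the product end of the path lie? And how much does the answer depend on the level named with it?

The barriers, one level after another. For the starting value, the optimisation level gives a barrier in electronic energy above the minimum at the reactant end of the path at B3LYP-D3(BJ)/def2-SVP in the gas phase that comes to 68.8 kcal/mol. Leaving the dispersion term out gives a barrier in electronic energy above the minimum at the reactant end of the path at B3LYP/def2-SVP//B3LYP-D3(BJ)/def2-SVP in the gas phase that comes to 70.4 kcal/mol. The next single point yields a barrier in electronic energy above the minimum at the reactant end of the path at M06-2X/def2-TZVP//B3LYP-D3(BJ)/def2-SVP in the gas phase that comes to 67.4 kcal/mol. The remaining one yields a barrier in electronic energy above the minimum at the reactant end of the path at ωB97M-V/def2-TZVP//B3LYP-D3(BJ)/def2-SVP in the gas phase that comes to 67.5 kcal/mol.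

Now the reaction energies, same order. The step comes with a 46.8 kcal/mol reaction energy in electronic energy between the minima at the two ends of the path at B3LYP-D3(BJ)/def2-SVP in the gas phase. Then there is a 47.3 kcal/mol reaction energy in electronic energy between the minima at the two ends of the path at B3LYP/def2-SVP//B3LYP-D3(BJ)/def2-SVP in the gas phase. Next comes a 43.8 kcal/mol reaction energy in electronic energy between the minima at the two ends of the path at M06-2X/def2-TZVP//B3LYP-D3(BJ)/def2-SVP in the gas phase. The list closes with a 43.2 kcal/mol reaction energy in electronic energy between the minima at the two ends of the path at ωB97M-V/def2-TZVP//B3LYP-D3(BJ)/def2-SVP in the gas phase.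

Finally the shifts in the barrier against the geometry's own level. For the dispersion term, at B3LYP-D3(BJ)/def2-SVP, in electronic energy, the D3(BJ) dispersion term lowers the barrier, counted from the minimum at the reactant end of the path, by 1.6 kcal/mol. Going from B3LYP-D3(BJ)/def2-SVP to M06-2X/def2-TZVP//B3LYP-D3(BJ)/def2-SVP, in electronic energy in the gas phase, lowers the barrier, counted from the minimum at the reactant end of the path, by 1.4 kcal/mol. Going from B3LYP-D3(BJ)/def2-SVP to ωB97M-V/def2-TZVP//B3LYP-D3(BJ)/def2-SVP, in electronic energy in the gas phase, lowers the barrier, counted from the minimum at the reactant end of the path, by 1.3 kcal/mol.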